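What happens to this six-membered ring with its chlorine atom, and how high is the barrier for that change?

Start with what sits on and next to the reacting atoms in `COC(OC)[C:7]1=[C:2](Cl)[CH2:3][N:9]=[N:6][CH2:4]1`. The ring has six members, which run C7, C2, C3, N9, N6, C4 and back to C7. C2 carries a chlorine atom and is joined by a double bond to C7. C7 carries a dimethoxymethyl group: one carbon bearing one hydrogen and two methoxy groups. C3 and C4 are methylene carbons with two hydrogens each. C3 is bonded to N9 and has the chlorine-bearing C2 as its carbon neighbour. C4 is bonded to N6 and has C7, with the dimethoxymethyl group, as its carbon neighbour. N9 and N6 are joined by a double bond and carry nothing beyond their ring bonds.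

The reaction as drawn is `COC(OC)[C:7]1=[C:2](Cl)[CH2:3][N:9]=[N:6][CH2:4]1>>COC(OC)[C:7]([C:2](Cl)=[CH2:3])=[CH2:4].[N:9]#[N:6]`. As drawn, from left to right, this step is a retro-Diels-Alder loss of dinitrogen from a 3,6-dihydropyridazine to a diene.

Two bonds break: C3-N9 and C4-N6. The ring opens at these two places, and N9 and N6 leave as one molecule, `[N:9]#[N:6]`, where N6-N9 rises to a triple bond. C3-C2 rises to a double bond, and C3 is now a terminal methylene carbon on the chlorine-bearing C2. C7-C4 rises to a double bond, and C4 is a terminal methylene carbon on the carbon with the dimethoxymethyl group. C2-C7 drops to a single bond, the link between the two double bonds of the diene `C=C(Cl)C(=C)C(OC)OC`.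

Barriers from the reactant at its lowest located minimum, in electronic energy, in the gas phase, on geometries optimised at B3LYP-D3(BJ)/def2-SVP. From B3LYP/def2-SVP to B3LYP-D3(BJ)/def2-SVP this step's barrier goes from 12.4 kcal/mol to 11.2 kcal/mol: by -1.2 kcal/mol. The class's own record, 326 steps computed alike: a median move of -0.2 kcal/mol, eight of ten from -0.8 kcal/mol to +0.4 kcal/mol: this step lies under the lower end of that span. Between B3LYP/def2-SVP and B3LYP-D3(BJ)/def2-SVP the class's median move is small, -0.2 kcal/mol: on a next step of this class computed alike it is the allowance that counts: 0.6 kcal/mol around the barrier at B3LYP/def2-SVP with the median added, as in eight of ten or more of these steps. Held against this step: the sum, 12.2 kcal/mol, lies 1.0 kcal/mol from the barrier at B3LYP-D3(BJ)/def2-SVP, 11.2 kcal/mol: outside the allowance.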